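Which bonds have to change in the step `CC1(C)C[C@@:5]2(C)[N:1]=[N:3][C@@H:6]1[N:9]=[N:8]2>>CC1(C)C[C:5](C)=[N:1][N:3]=[CH:6]1.[N:9]#[N:8]`, and how high is its barrier?

Two bonds have to break, C5-N8 and N9-C6, and no bond forms between atoms that were apart in the reactant. The other four changes are changes of order between atoms that stay joined: C5-N1 rises to a double bond, C6-N3 rises to a double bond, N3-N1 drops to a single bond, and N8-N9 rises to a triple bond.

The reactant is a bicycle with C5 and C6 as its bridgeheads. C5 bears a methyl group and C6 bears a hydrogen. Three bridges of two atoms each run between them. One is N1 and N3, joined by a double bond. One is N8 and N9, also joined by a double bond. The third is all carbon: a methylene group on C5 and a carbon with two methyl groups on C6. Any two of the bridges make a ring of six atoms, so the drawing holds three such rings.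

Cutting C5-N8 and N9-C6 takes out one nitrogen bridge whole, and N8 and N9 leave as a molecule of dinitrogen. Each bridgehead then has a valence to fill. C5 gives up its bond to N8 and takes a second bond to N1 in its place. C6 gives up its bond to N9 and takes a second bond to N3 in the same way. N1 and N3 have now spent the second bond that joined them. What stays behind is one ring of six atoms, `C[C:5]1=[N:1][N:3]=[CH:6]C(C)(C)C1`, with two carbon-nitrogen double bonds linked through N3-N1. The methyl group on C5, the hydrogen on C6 and the carbon bridge stay as they were.

How high is the barrier to all this?

Energies are electronic, at B3LYP-D3(BJ)/def2-SVP; the barrier is counted from the minimum at the reactant end of the path; each number in a solvent rests on single points at the gas-phase geometries and is set against the gas phase; 0.5 kcal/mol or less counts as about the same.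

The calculation finds a barrier of 9.8 kcal/mol in the gas phase for this step.

For acetonitrile, the conductor-like model leaves the barrier unchanged to the tenth of a kcal/mol; SMD raises it by 0.3 kcal/mol: both count as about the same as in the gas phase.

For toluene, the conductor-like model raises the barrier by 0.1 kcal/mol; SMD raises it by 0.2 kcal/mol: both count as about the same as in the gas phase.

Acetonitrile and toluene leave the barrier about where the other does, 0.1 kcal/mol apart, both in the conductor-like model.

By charge is meant the IAO charge.

The labelled atoms are the bridgeheads C5 and C6 and the four bridge nitrogens N1, N3, N8 and N9; at them C5-N8 and N9-C6 break, C5-N1 and C6-N3 rise to double bonds, N3-N1 drops to a single bond and N8-N9 rises to a triple bond.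

The labelled atoms bear about as much charge, whatever its sign, at the transition state as at the reactant end of the path.

In every 100 steps computed alike whose labelled atoms bear about as much charge, signs aside, at the transition state, acetonitrile in the conductor-like model lowers the barrier in 48, raises it in 17 and leaves it about the same in 35: this step belongs to the 35 with about the same barrier; in SMD acetonitrile leaves this step's barrier about the same.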